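`N#C[C:6](C#N)=[CH:7][CH2:4][N:9]=[N+:8]=[N-:3]>>N#C[C:6](C#N)([CH:7]=[CH2:4])[N:3]=[N+:8]=[N-:9]`

`COC[C:6](COC)=[CH:7][CH2:4][N:9]=[N+:8]=[N-:3]>>COC[C:6](COC)([CH:7]=[CH2:4])[N:3]=[N+:8]=[N-:9]`

As drawn, from left to right, either reaction is a [3,3]-sigmatropic shift of an allylic azide (Winstein rearrangement).

The cyano member and the methoxymethyl member share an allyl frame of three carbons and an azide attached to it. In both, the reactant is an open-chain allylic azide. C4 is a methylene carbon that carries the azide through N9, and C7 bears one hydrogen, with a single bond to C4 and a double bond to C6. The azide is a chain of three nitrogens, with N8 in the middle and N3 at the free end. In each reaction, the new bond N3-C6 forms and N9-C4 breaks; C4-C7 rises to a double bond and C7-C6 drops to a single bond. The one change in the drawing lies on C6, which bears no hydrogen: in the cyano member it carries two cyano groups, and in the methoxymethyl member two methoxymethyl groups. Each group of a pair sits directly on C6, an atom that gains a bond in the reaction. In each product, C6 is a saturated carbon bound to N3, C7 and the two groups of its member; C4 is the methylene end of a vinyl group, and N9 is the free end of the azide.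

A barrier means, for both members, the height above the reactant at its lowest located minimum; both media are asked on one set of geometries, optimised in the gas phase; the numbers compared are electronic energies at B3LYP-D3(BJ)/def2-SVP; at 1.0 kcal/mol or less a gap counts as too close to call.

In the gas phase one finds a barrier of 32.3 kcal/mol for the cyano member and of 24.3 kcal/mol for the methoxymethyl member; the methoxymethyl member's is the lower by 8.0 kcal/mol.

In a conductor-like polarizable continuum model of acetonitrile the barrier is 33.5 kcal/mol for the cyano member and 22.5 kcal/mol for the methoxymethyl member: the two lie 11.0 kcal/mol apart, and the methoxymethyl member has the lower barrier.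

The barriers move by +1.2 kcal/mol for the cyano member and by -1.8 kcal/mol for the methoxymethyl member between the gas phase and the conductor-like model of acetonitrile; the methoxymethyl member's barrier less the cyano member's makes a gap of -8.0 kcal/mol before the change and of -11.0 kcal/mol after, a move of 3.0 kcal/mol.

Among 106 counted pairs that 82 reactions of the class form, 1.6 kcal/mol is the median size of a barrier's move and 1.3 kcal/mol that of a gap's; eight of ten gaps move by 1.9 kcal/mol or less; of the 92 pairs whose gap is called in the gas phase, the order is kept in the conductor-like model of acetonitrile by 88, turned round by none and too close to call for 4; this pair is among those counted.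

When a further pair of the class is taken up, take the gap in the gas phase as the estimate of the gap in the conductor-like model of acetonitrile, usually to within 1.9 kcal/mol; against a gap's 1.3 kcal/mol, a barrier's own median move is 1.6 kcal/mol: more, but not twice as much; these numbers leave aside how near the continuum model comes to the truth.

Worked on this pair: a move of 3.0 kcal/mol, beyond the 1.9 kcal/mol that eight of ten keep; the order of the two holds, with the methoxymethyl member the lower in the gas phase as in the conductor-like model of acetonitrile.

How often such an estimate holds was counted on some computed cases of the class; for further cases it may hold less often.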